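`O=C(c1cccc([C:2]#[N+:4][S-:5])c1)C(F)(F)F.Br[C:6]#[CH:3]`

Question: which bonds change when this nitrile sulfide meets bromoacetylene, what does the reaction make, and what margin belongs on the barrier of a further reaction of its class?

As drawn, an aryl group sits on C2 of the nitrile sulfide `O=C(c1cccc([C:2]#[N+:4][S-:5])c1)C(F)(F)F`, while bromine sits on C6 and hydrogen on C3 of the alkyne `Br[C:6]#[CH:3]`. The whole reaction reads `O=C(c1cccc([C:2]#[N+:4][S-:5])c1)C(F)(F)F.Br[C:6]#[CH:3]>>O=C(c1cccc(-[c:2]2[n:4][s:5][c:6](Br)[cH:3]2)c1)C(F)(F)F`. The step drawn here, read from left to right, is a 1,3-dipolar cycloaddition of a nitrile sulfide to an alkyne.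

In the nitrile sulfide, the reacting atoms form the chain C2, N4, S5. C2 is joined to N4 by a triple bond, N4 carries a formal positive charge, and S5, at the end of the chain, carries a formal negative charge. The aryl group on C2 is a benzene ring, and in the meta position to C2 this ring bears a ketone carbonyl whose other substituent is a trifluoromethyl group. That ketone takes no part in the bond changes. The alkyne is terminal, and its two carbons, C3 and C6, are joined by a triple bond.

Two bonds form. C2-C3 joins the aryl-bearing carbon of the nitrile sulfide to the hydrogen-bearing carbon of the alkyne, and S5-C6 joins the terminal sulfur to the bromine-bearing carbon. C2-N4 and C3-C6 are each drawn triple in the reactants and as ring bonds in the product. The new ring in `O=C(c1cccc(-[c:2]2[cH:3][c:6](Br)[s:5][n:4]2)c1)C(F)(F)F` is five-membered and consists of C2, N4, S5, C6 and C3, with no formal charges; C2 bears the aryl group, C3 the hydrogen and C6 the bromine.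

B3LYP-D3(BJ)/def2-SVP, gas phase, for energies, geometries and harmonic frequencies alike; in this class two molecules meet at the saddle point, and both barriers count from the separated molecules. Added here is the change in zero-point energy, the energy that a molecule's vibrations keep even at absolute zero. This reaction's barrier: 7.4 kcal/mol in electronic energy, 7.7 kcal/mol with zero-point energy; the correction is +0.3 kcal/mol. 337 reactions of the class are counted: their median correction is +0.5 kcal/mol, and four of five run from +0.3 kcal/mol to +0.8 kcal/mol. Adding 0.5 kcal/mol to the electronic barrier of each of these reactions gave the one with zero-point energy to within 0.3 kcal/mol in at least four cases in five: the margin to keep. 7.4 kcal/mol plus 0.5 kcal/mol makes 7.9 kcal/mol; computed: 7.7 kcal/mol; the gap, 0.2 kcal/mol, lies inside the margin.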